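Notes to self, begin with the drawing: `c1c(ccc(c1)-[c:3]1[n:6][n:8][c:7]([n:11][n:9]1)C)C(NCCNC(c1cc(C2CC2)nc2c1cnn2C(C)C)=O)=O.O(C)[CH:4]=[CH2:10]>>C(c1ccc(cc1)[C@@:3]12[CH2:10][C@H:4](OC)[C@:7]([N:8]=[N:6]1)(C)[N:11]=[N:9]2)(=O)NCCNC(=O)c1c2c(n(nc2)C(C)C)nc(c1)C1CC1`. The substrate carries a tetrazine ring, six atoms with four of them nitrogen. By label that ring runs C3, N6, N8, C7, N11, N9. C3 bears a benzene ring, and that ring has an amide group para to C3, the start of the long tail of the molecule. C7 bears a methyl group. In the methyl vinyl ether, C4 bears the methoxy group and C10 is the terminal methylene carbon. Two bonds form, C3-C10 and C7-C4. C10-C4 becomes a single bond. In the product C3 and C7 are bridgeheads, with N6 and N8 in one nitrogen bridge and N9 and N11 in the other. N8-N6 rises to a double bond, and so does N9-N11.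

The reaction is a cycloaddition of an alkene to a tetrazine, as far as the bicycle that still holds nitrogen.

The forecaster was shown the structures, the changing bonds, the method and the questions, but no number. The forecaster reasoned that the electron-poor ring would take up the electron-rich alkene through C3 and C7. It reasoned that the methoxy group would push electron density onto C10, and that C10 would be the nucleophilic end. It expected C3-C10 to form well ahead of C7-C4. C4 should carry partial oxocarbenium character from the oxygen lone pair, and it should be slower to bond to C7. The forecaster thought the methyl group on C7 would delay C7-C4 further. The forecaster argued that the para amide would help C3 accept electron density. It expected a clearly uneven transition state, with a short C3-C10 and a much longer C7-C4.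

For the barrier, the forecaster reasoned from the parent tetrazine with a simple alkene. It expected the enol ether to bring that barrier down through a narrower frontier orbital gap and polar charge transfer. The methyl group should raise it slightly, and the aryl group should offer little net help. The forecaster assumed that dispersion attraction between the two molecules would lower the energy further.

Now to the calculation. Both energies and geometries were taken from OrbMol v2 (a neural network potential). The potential was fitted to ωB97M-V with def2-TZVPD. A small network trained on related steps at the potential's target DFT level corrected both geometries and energies. Gas-phase electronic energy is meant, measured from the isolated molecules.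

The step comes out with an activation barrier of 19.5 kcal/mol. The blind guess of 10.5 kcal/mol for the barrier came out 9.0 kcal/mol too low. For the step as a whole the computation returns a reaction energy that comes to -13.4 kcal/mol between the separated, relaxed molecules of the two sides. A single starting conformer underlies the barrier.

Next, the bonds. A note on the numbers: GFN2-xTB supplied both the charges and the Wiberg bond orders. The two new bonds show C3-C10 with a bond order of 0.41 at the saddle and C7-C4 with a bond order of 0.26. On the alkene side the computed structure has C10-C4 with a bond order of 1.43. Around C3 the ring bonds come to N6-C3 with a bond order of 1.17 and C3-N9 with a bond order of 1.19. Around C7 they come to C7-N8 with a bond order of 1.24 and C7-N11 with a bond order of 1.24. The two nitrogen pairs have N8-N6 with a bond order of 1.56 and N9-N11 with a bond order of 1.54.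

For scale, the calculation returns C3-C10 at 1.55 Å at the product end of the path and C7-C4 measuring 1.56 Å in the path's last minimum.

Now the saddle point geometry, taking the bond at the aryl carbon: the optimised structure shows C3-C10 at 2.00 Å at the transition state. The forecast of 2.05 Å for C3-C10 proved 0.05 Å too long.

The other new bond, at the methyl carbon, shows C7-C4 of length 2.20 Å at the saddle. The forecast of 2.50 Å for C7-C4 lay 0.30 Å too long.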